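Here is today's step, and keep your eye on the labels: `C[C:7]1([CH3:6])N[CH:9]1[C:5](O)=[CH2:8]>>C[C:7](N/[CH:9]=[C:5](\O)[CH3:8])=[CH2:6]`.

The forecaster pictured H6 travelling from C6 to C8 through a cycle of six atoms, with C7-C9 breaking in the same event. Now read the drawing as you would at the board. The three-membered ring holds the nitrogen, C7 and C9. C7 carries two methyl groups, and one of them is C6. C9 carries C5, and C5 bears the hydroxyl group and the methylene end C8. On the right the ring is gone, and C7 and C9 both stay bonded to the nitrogen. C6-H6 breaks, C7-C9 breaks and C8-H6 forms. C7-C6 rises to a double bond, C5-C9 rises to a double bond, and C8-C5 drops to a single bond.

So what barrier would you write down from this alone? The forecaster reasoned that a strong, unactivated carbon-hydrogen bond of a methyl group would have to stretch a long way. It expected the opening of the three-membered ring to ease that cost. The forecaster argued that the lone pair on the nitrogen should help at C7 and C9. It assumed that the enol oxygen would make C8 a willing acceptor of the hydrogen. The forecaster judged the barrier by weighing the usual cost of such a shift against the opening of the ring.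

And the geometry? The forecaster pictured the hydrogen roughly midway between C6 and C8, with C6-H6 stretched accordingly. It expected C7-C9 to be strongly elongated, with the opening of the ring assisting the scission. The forecaster concluded that a partly broken C7-C9 and a hydrogen caught in mid-transfer would place the saddle point roughly midway between the two ends of the path.

Now to the calculation. What follows is electronic energy at ωB97M-V/def2-TZVP on geometries from B3LYP-D3(BJ)/def2-SVP in the gas phase wherever nothing else is named, with each barrier counted from the minimum at the reactant end of the path. How high is the climb? The calculation gives a barrier of 58.1 kcal/mol in electronic energy above the minimum at the reactant end of the path at ωB97M-V/def2-TZVP//B3LYP-D3(BJ)/def2-SVP in the gas phase. The blind forecast of 38.0 kcal/mol for the barrier in electronic energy above the minimum at the reactant end of the path at ωB97M-V/def2-TZVP//B3LYP-D3(BJ)/def2-SVP in the gas phase came out 20.1 kcal/mol too low. And the balance of the whole step? It comes to a reaction energy of -7.7 kcal/mol in electronic energy between the minima at the two ends of the path at ωB97M-V/def2-TZVP//B3LYP-D3(BJ)/def2-SVP in the gas phase. What shape does the path take? The path has a single stage.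

Turn to the bonds that carry the hydrogen. At the methyl group the optimised structures show C6-H6 at 1.10 Å at the reactant end of the path and then C6-H6 at 1.58 Å at the transition state. The forecast of 1.35 Å for C6-H6 came out 0.23 Å too short. On the other side of the moving hydrogen you find C8-H6 at 1.36 Å and then C8-H6 at 1.11 Å at the product end of the path. Put the two stretched bonds beside each other and C8-H6 at the transition state, 1.36 Å, is shorter than C6-H6, 1.58 Å. Now the ring bond: the calculation has C7-C9 at 1.50 Å at the reactant end of the path and then C7-C9 at 1.80 Å at the transition state. The forecast of 2.15 Å for C7-C9 came out 0.35 Å too long.

How far has each bond come? You need a convention to answer that: bond orders are Wiberg bond orders in the IAO basis and charges are IAO charges, at B3LYP-D3(BJ)/def2-SVP. What charge does the moving hydrogen carry? You read a charge of 0.13 e on H6 at the reactant end of the path and a charge of 0.12 e on H6 at the transition state. Its carbon of origin has a charge of -0.40 e on C6 at the reactant end of the path and a charge of -0.43 e on C6 at the transition state.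

Back to the bonds being made and broken. The three of them stand at C6-H6 with a bond order of 0.39, C8-H6 with a bond order of 0.53 and C7-C9 with a bond order of 0.49. The carbon skeleton shows C7-C6 with a bond order of 1.36, C5-C9 with a bond order of 1.34 and C8-C5 with a bond order of 1.31. For the travelling hydrogen, at the transition state, C6-H6 and C8-H6 are about equally far along, and along the path C6-H6 and C8-H6 change together. Put as percentages, C6-H6 has covered 60% of the way to its product bond order at the transition state, C8-H6 has covered 56% of the way to its product bond order and C7-C9 has covered 48% of the way to its product bond order. The three forming and breaking bonds have made 54% of their change in bond order on average, and the calculation assigns a synchronicity of 0.94 at the transition state. The blind forecast that the transition state would be central holds: this is a central transition state.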